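`Fc1cccc(-c2ccc[n:3]c2)c1.[CH2:8]1[O:4][O:7]1`

N3-O4 has to be made, and O4-O7 and O4-C8 have to be broken, in this reaction: `Fc1cccc(-c2ccc[n:3]c2)c1.[CH2:8]1[O:4][O:7]1>>Fc1cccc(-c2ccc[n+:3]([O-:4])c2)c1.[CH2:8]=[O:7]`. The step drawn here, read from left to right, is an oxidation of a pyridine at nitrogen to its N-oxide by a dioxirane. What do you start from? On the left stands a biaryl: a six-membered pyridine ring and a six-membered benzene ring, joined by a single carbon-carbon bond. N3 is the ring nitrogen, with two ring carbons as neighbours, no hydrogen and no formal charge. One ring carbon stands between N3 and the carbon that bears the other ring. In that other ring, one ring carbon likewise stands between the carbon joined to the pyridine ring and the carbon that bears fluorine. And the partner? It is a three-membered ring of C8, O4 and O7, with an oxygen-oxygen bond as one of its sides. C8 is a methylene carbon with two hydrogens, bonded to both oxygens. What is new on the right? N3 now bears O4, with a formal positive charge on N3 and a formal negative charge on O4. The three-membered ring is gone: O7-C8 rises to a double bond, and you have a separate molecule of formaldehyde, in which C8 keeps its two hydrogens and O7 is bonded to C8 alone. Electronic energies in the gas phase, barriers from the separated molecules; both levels on geometries from B3LYP-D3(BJ)/def2-SVP. At B3LYP-D3(BJ)/def2-SVP this step's barrier is 10.1 kcal/mol, at B3LYP-D3(BJ)/def2-TZVP 10.4 kcal/mol: a move by +0.3 kcal/mol. That move has a median of +0.9 kcal/mol in its class (33 steps computed alike) and runs from +0.2 kcal/mol to +2.2 kcal/mol in eight of ten: this step lies inside that span. The class moves by +0.9 kcal/mol in the median, by less than its allowance; on a single step the median may help or not; the B3LYP-D3(BJ)/def2-TZVP barrier of a next step computed alike is estimated from its B3LYP-D3(BJ)/def2-SVP barrier by adding the class's median, and 1.3 kcal/mol is the allowance: in the class itself that held for eight of ten or more of the steps. The bare distance between this step's two barriers is 0.3 kcal/mol; the median puts the sum at 11.0 kcal/mol, a distance of 0.6 kcal/mol: within the allowance; for this one step adding the median widens the miss. This step is not among the 33 steps counted.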